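Start with the groups around the reacting atoms in `C=[C:2]([O:4]C)[C:8](C)=[C:6]=[O:9]>>C=[C:2]=[C:8](C)[C:6](=[O:9])[O:4]C`: C2 carries a methoxy group through O4 and a methylene end, C8 carries a methyl group, and C6 carries the terminal oxygen O9. The bonds that change in this step: a carbon-oxygen bond forms, a carbon-oxygen bond breaks, a carbon-carbon single bond becomes a double bond and a carbon-carbon double bond becomes a single bond; the members of its class, steps that start from one molecule, drawn from two public data sets and recomputed here, share this pattern. Of a structure only the changing bonds, and which of them have an atom in common, decide on membership; 10 non-hydrogen atoms is the largest member's size.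

What is the starting molecule? You have a ketene: C6 stands between C8 and O9, with a double bond to each. C8 is joined by a single bond to C2, and C2 has its double bond to the methylene end, which makes the methoxy unit an enol ether attached to the ketene.

Where does the methoxy group go? Look at C2 and C6: both are bonded to C8, so O4 shifts across C8, from one of its neighbours to the other, and takes its methyl group along. The C2-O4 bond breaks and the new O4-C6 bond forms. What happens to the carbon chain? In the same step C8-C6 drops to a single bond and C2-C8 rises to a double bond. At the saddle point, four of the five labelled atoms form a ring, and the remaining labelled atom lies outside it.

And what do you get? An allene: C2 now bears double bonds to its methylene end and to C8, and C6 now bears O9 and O4 as an ester group on C8.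

Geometries from B3LYP-D3(BJ)/def2-SVP; on them electronic energies in the gas phase, barriers from the minimum at the reactant end of the path. Between B3LYP-D3(BJ)/def2-SVP and ωB97M-V/def2-TZVP this step's barrier moves by +1.5 kcal/mol: from 38.5 kcal/mol to 40.0 kcal/mol. Over 302 steps of the class, computed alike, that change has a median of +0.7 kcal/mol; its middle eight tenths run from -1.5 kcal/mol to +4.4 kcal/mol: this step lies inside that span. The class's median move, +0.7 kcal/mol, is smaller than the allowance, so it is the allowance that counts; for a next step of this class computed alike, add the class's median to its barrier at B3LYP-D3(BJ)/def2-SVP and allow 3.7 kcal/mol either way for the barrier at ωB97M-V/def2-TZVP: of the steps counted, eight of ten or more bear that out. 1.5 kcal/mol is this step's miss with nothing added, 0.8 kcal/mol its miss with the median added (38.5 kcal/mol gives 39.2 kcal/mol, against 40.0 kcal/mol at ωB97M-V/def2-TZVP); the second is within the allowance. This step is itself among the 302 steps counted.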